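`FC(F)[C:4]#[N+:2][S-:7].C/[CH:6]=[N:8]/C`

Two bonds have to be made, C4-C6 and S7-N8, and I write the whole change down at once: `FC(F)[C:4]#[N+:2][S-:7].C/[CH:6]=[N:8]/C>>C[C@H:6]1[C:4](C(F)F)=[N:2][S:7][N:8]1C`. None has to be broken outright. Every link on the left survives on the right.

I take the left side now. One partner is a chain of C4, N2 and S7, with the difluoromethyl group on C4. C4 is drawn triple-bonded to N2. N2 carries the formal plus charge and S7 carries the formal minus charge. The other partner is the imine. C6 bears a methyl group and a hydrogen, N8 bears a methyl group, and C6 is double-bonded to N8.

Now the right side. It is one molecule with a five-membered ring. I walk round that ring: C6, C4, N2, S7, N8, and back to C6. C6-N8 drops to a single bond. C4 is drawn double-bonded to N2 there. S7 now sits between N2 and N8. The formal charges are gone. C6 holds four different neighbours: its hydrogen, its methyl group, C4 and N8. That settles the drawing.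

As drawn, from left to right, this step is a 1,3-dipolar cycloaddition of a nitrile sulfide to an imine.

This way round is computed here as a rival to the other one; whether partners of these two kinds take it in an experiment is not said here.

I have the map. Now I need a scale for the path. I settle the terms: what follows is electronic energy at B3LYP-D3(BJ)/def2-SVP in the gas phase wherever nothing else is named, with each barrier counted from the complex of the two partners. For the bonds I take this convention: bond orders are Wiberg bond orders in the IAO basis and charges are IAO charges. The path runs in one stage.

I look at the pair C4 and C6, and at the pair S7 and N8: at 1% of the stretch of the path in which the bonds change the electronic energy at B3LYP-D3(BJ)/def2-SVP in the gas phase is 9.9 kcal/mol above the complex of the two partners, with C4-C6 at 2.57 Å (bond order 0.06), S7-N8 at 2.88 Å (0.05).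

Where does the transition state lie? The transition state comes at 35% of the stretch of the path in which the bonds change.

How far have the bond changes come there? Judged by how far the bond changes have come at the transition state, 31% on average (under 40% early, over 60% late), the transition state is early; the per cent of the stretch says where it lies on the way, which is another measure.

How high is the barrier? I write down a barrier of 15.7 kcal/mol in electronic energy above the complex of the two partners at B3LYP-D3(BJ)/def2-SVP in the gas phase. Beside it I set a barrier of 18.4 kcal/mol in electronic energy above the complex of the two partners at ωB97M-V/def2-TZVP//B3LYP-D3(BJ)/def2-SVP in the gas phase.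

Which distances and bond orders do C4-C6 and S7-N8 show at the transition state? At 35% of the stretch of the path in which the bonds change the electronic energy at B3LYP-D3(BJ)/def2-SVP in the gas phase is 15.7 kcal/mol above the complex of the two partners, with C4-C6 at 2.13 Å (bond order 0.33), S7-N8 at 2.62 Å (0.26).

What remains? The point at 35% of that stretch is not the path's end: its energy stands 43.2 kcal/mol above the minimum at the product end of the path. The step carries a reaction energy in electronic energy between the minima at the two ends of the path at B3LYP-D3(BJ)/def2-SVP in the gas phase that comes to -27.5 kcal/mol. B3LYP-D3(BJ)/def2-SVP puts this step's reaction energy too high: on the same geometries ωB97M-V/def2-TZVP gives -40.3 kcal/mol.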